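`C/[CH:3]=[CH:2]/[CH:5]=[CH:8]/Cl.Fc1ccc(C[CH:7]=[O:6])cc1`

Both cases start from the same diene, `C/[CH:3]=[CH:2]/[CH:5]=[CH:8]/Cl`, with a methyl group on C3 and a chlorine on C8, and pair it with an aldehyde whose carbonyl supplies C7 and O6. For the 4-fluorophenyl member the reaction as drawn is `C/[CH:3]=[CH:2]/[CH:5]=[CH:8]/Cl.Fc1ccc(C[CH:7]=[O:6])cc1>>C[C@H:3]1[CH:2]=[CH:5][C@@H:8](Cl)[O:6][C@@H:7]1Cc1ccc(F)cc1`, and for the fluoro member it is `C/[CH:3]=[CH:2]/[CH:5]=[CH:8]/Cl.FC[CH:7]=[O:6]>>C[C@@H:3]1[CH:2]=[CH:5][C@H:8](Cl)[O:6][C@H:7]1CF`. In each, C3-C7 and C8-O6 form. The structures also show C3-C2 and C5-C8 dropping to a single bond, C7-O6 dropping to a single bond, and C2-C5 rising to a double bond. The reacting atoms form a ring of six atoms at the transition state, which is exo in both members. The one change lies beside C7: that atom carries a methylene group in both members, and the methylene bears a 4-fluorophenyl ring in one and a fluorine in the other.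

From the structures one would expect the barrier to depend mainly on how electrophilic C7 is. The forecaster reasoned that a fluorine this close would pull electron density from the carbonyl and make C7 a better acceptor. It judged that the aryl group would have a nearly neutral effect on the carbonyl. The forecaster thought that contact between the ring and the diene might recover part of the gap, but it expected that contact to be worth less than the pull of the fluorine. The forecaster expected the fluoro member to have the lower barrier and estimated the size of the gap.

What follows is electronic energy at ωB97M-V/def2-TZVP on geometries from B3LYP-D3(BJ)/def2-SVP in the gas phase, with each barrier counted from the separated molecules, wherever nothing else is named. The blind forecast that the fluoro member would have the lower barrier does not hold: the barrier in electronic energy above the separated molecules at ωB97M-V/def2-TZVP//B3LYP-D3(BJ)/def2-SVP in the gas phase for the fluoro member, 25.7 kcal/mol, is higher than that for the 4-fluorophenyl member, 24.2 kcal/mol. On the size of the gap, the blind forecast of 1.5 kcal/mol for the gap by which the fluoro member would lie below the other, both barriers taken in electronic energy above the separated molecules at ωB97M-V/def2-TZVP//B3LYP-D3(BJ)/def2-SVP in the gas phase, came out 3.0 kcal/mol too large. Between the two members, the barrier in electronic energy above the separated molecules at ωB97M-V/def2-TZVP//B3LYP-D3(BJ)/def2-SVP in the gas phase of the 4-fluorophenyl member lies 1.5 kcal/mol below that of the fluoro member.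

The next place to look is the transition state of each member. C3-C7 forms at C7, the atom beside the changed methylene group, and C8-O6 forms at the oxygen of the same carbonyl. Bond orders are Wiberg bond orders in the IAO basis, at B3LYP-D3(BJ)/def2-SVP. For these two bonds, the two members are about the same in the mean share of their change in bond order that the two forming bonds have made, the share of its change in bond order that C3-C7 has made, the share of its change in bond order that C8-O6 has made and the synchronicity, all at the transition state. Along the path, the transition state is central in both members. At the end of the step, the reaction energy in electronic energy between the separate, relaxed molecules of the two sides at ωB97M-V/def2-TZVP//B3LYP-D3(BJ)/def2-SVP in the gas phase for the 4-fluorophenyl member, -32.1 kcal/mol, is higher than that for the fluoro member, -33.3 kcal/mol. Finally, for the method that supplied the geometries, the barrier in electronic energy above the separated molecules at B3LYP-D3(BJ)/def2-SVP in the gas phase for the fluoro member, 19.3 kcal/mol, is higher than that for the 4-fluorophenyl member, 18.2 kcal/mol.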